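`C[CH:7]=[CH2:5].O=C[CH2:1][CH3:4]`

The ring at the saddle point holds six atoms: C1, H1, C7, C5, H4 and C4. Start from the drawn structures. `O=C[CH2:1][CH3:4]` carries H1 on C1, the carbon next to the carbonyl group, and H4 on C4, the methyl carbon at the end of the chain. `C[CH:7]=[CH2:5]` has its double bond between C7, which bears the methyl group, and C5, the methylene end. H1 goes over to C7 and H4 goes over to C5. C7-H1 and C5-H4 form; H1-C1 and H4-C4 break. C1-C4 rises to a double bond and C7-C5 drops to a single bond. The carbonyl group and the methyl group on C7 take no part in these changes. What comes out on the other side is `C=CC=O` and `CCC`.

The saddle point and the minima on both sides were optimised at B3LYP-D3(BJ)/def2-SVP, in the gas phase; every other level here is a single point on those geometries. Open questions for these notes: how high is this saddle point at each level, where does the reaction energy land at each level, and how far does each level stand from the geometry's own?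

Barriers are counted from the separated molecules; unless something else is named they are given in electronic energy, in the gas phase, at B3LYP-D3(BJ)/def2-SVP. The reference number is a 36.9 kcal/mol barrier in electronic energy above the separated molecules at B3LYP-D3(BJ)/def2-SVP in the gas phase. Next comes the level with the same basis set and the dispersion term left out. Its single point gives a 42.9 kcal/mol barrier in electronic energy above the separated molecules at B3LYP/def2-SVP//B3LYP-D3(BJ)/def2-SVP in the gas phase. The next level has another functional and another basis set. Here the saddle point sits at a 45.9 kcal/mol barrier in electronic energy above the separated molecules at M06-2X/def2-TZVP//B3LYP-D3(BJ)/def2-SVP in the gas phase. The remaining level keeps that basis set under a further functional. For this one, write down a 47.1 kcal/mol barrier in electronic energy above the separated molecules at ωB97M-V/def2-TZVP//B3LYP-D3(BJ)/def2-SVP in the gas phase.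

Now the two sides of the step, in the same order of levels. The reference level has a reaction energy in electronic energy between the separate, relaxed molecules of the two sides at B3LYP-D3(BJ)/def2-SVP in the gas phase that comes to -1.1 kcal/mol. With the dispersion term left out there is a reaction energy in electronic energy between the separate, relaxed molecules of the two sides at B3LYP/def2-SVP//B3LYP-D3(BJ)/def2-SVP in the gas phase that comes to -1.1 kcal/mol. The third level brings a reaction energy in electronic energy between the separate, relaxed molecules of the two sides at M06-2X/def2-TZVP//B3LYP-D3(BJ)/def2-SVP in the gas phase that comes to -0.3 kcal/mol. The fourth brings a reaction energy in electronic energy between the separate, relaxed molecules of the two sides at ωB97M-V/def2-TZVP//B3LYP-D3(BJ)/def2-SVP in the gas phase that comes to -0.3 kcal/mol.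

What does the dispersion term do to the barrier? At B3LYP-D3(BJ)/def2-SVP, in electronic energy, the D3(BJ) dispersion term lowers the barrier, counted from the separated molecules, by 6.0 kcal/mol. Then the shifts against the reference, one level at a time. For the third level, set against B3LYP-D3(BJ)/def2-SVP, M06-2X/def2-TZVP//B3LYP-D3(BJ)/def2-SVP raises the barrier, counted from the separated molecules, by 9.0 kcal/mol, both in electronic energy in the gas phase. For the fourth, set against B3LYP-D3(BJ)/def2-SVP, ωB97M-V/def2-TZVP//B3LYP-D3(BJ)/def2-SVP raises the barrier, counted from the separated molecules, by 10.3 kcal/mol, both in electronic energy in the gas phase.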